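Start with what stands in the drawing, and ask at each point what has to be known. The step as drawn is `C/[CH:8]=[N+:7](/C)[O-:6].O=C(C(F)(F)F)[C:2]1=[CH:5]CCC1>>C[C@H:8]1[N:7](C)[O:6][C@:2]2(C(=O)C(F)(F)F)CCC[C@H:5]12`. In the first reactant, C8 carries a methyl group and one hydrogen, N7 carries a methyl group and the positive formal charge, and O6 carries the negative one. In the second reactant, C2 carries a carbonyl group whose far side is a trifluoromethyl group, and C5, its partner in the double bond, carries one hydrogen and a ring methylene. The ring of that second reactant holds five carbons. Two bonds form: C8-C5 and O6-C2. C8-N7 and C5-C2 each drop to a single bond.

As drawn, from left to right, this step is a 1,3-dipolar cycloaddition of a nitrone to an alkene. The ring that holds the reacting double bond sits under the dipole's middle atom, and the group on that ring's reacting carbon points away from that atom.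

A drawing states no cost. How high is the barrier, and which of its possible numbers is meant? What else stands beside that number, and what does each one count? The ground under the figures has to be fixed before any of them is quoted: the setting, unless another is named: electronic energy, ωB97M-V/def2-TZVP//B3LYP-D3(BJ)/def2-SVP, the gas phase, with a barrier measured from the separated molecules.

On that ground, the calculation finds a barrier that comes to 15.3 kcal/mol in electronic energy above the separated molecules at ωB97M-V/def2-TZVP//B3LYP-D3(BJ)/def2-SVP in the gas phase. Is a bare electronic energy enough, though? What about the vibrations?

Zero-point energy is the vibrational energy that a molecule keeps even in its lowest state. With that term included, the step has a barrier that comes to 17.0 kcal/mol in electronic energy with zero-point energy above the separated molecules at ωB97M-V/def2-TZVP//B3LYP-D3(BJ)/def2-SVP in the gas phase. At B3LYP-D3(BJ)/def2-SVP in the gas phase, electronic energy with zero-point energy in place of electronic energy raises the barrier, counted from the separated molecules, by 1.7 kcal/mol.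

What, then, does the step cost in enthalpy? The computed saddle point shows a barrier that comes to 16.3 kcal/mol in enthalpy above the separated molecules at ωB97M-V/def2-TZVP//B3LYP-D3(BJ)/def2-SVP in the gas phase.

Free energy brings two further choices, the treatment of low modes and the standard state, and a sceptic asks to have both stated. Taking the harmonic treatment at the pressure standard, the step carries a barrier that comes to 31.0 kcal/mol in free energy (harmonic, 1 atm) above the separated molecules at ωB97M-V/def2-TZVP//B3LYP-D3(BJ)/def2-SVP in the gas phase. At B3LYP-D3(BJ)/def2-SVP in the gas phase, free energy (harmonic, 1 atm) in place of electronic energy raises the barrier, counted from the separated molecules, by 15.7 kcal/mol.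

Does the treatment of the low modes matter? Handling them after Grimme, the calculation arrives at a barrier that comes to 31.3 kcal/mol in free energy (low modes after Grimme, 1 atm) above the separated molecules at ωB97M-V/def2-TZVP//B3LYP-D3(BJ)/def2-SVP in the gas phase.

And the standard state? Keeping the harmonic treatment, the step has a barrier that comes to 29.1 kcal/mol in free energy (harmonic, 1 M) above the separated molecules at ωB97M-V/def2-TZVP//B3LYP-D3(BJ)/def2-SVP in the gas phase. Both choices made the other way give a barrier that comes to 29.4 kcal/mol in free energy (low modes after Grimme, 1 M) above the separated molecules at ωB97M-V/def2-TZVP//B3LYP-D3(BJ)/def2-SVP in the gas phase.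

Where does the step lead? The path ends with a -16.2 kcal/mol reaction energy in electronic energy between the minima at the two ends of the path at ωB97M-V/def2-TZVP//B3LYP-D3(BJ)/def2-SVP in the gas phase. The calculation also has a -8.8 kcal/mol reaction energy in electronic energy between the minima at the two ends of the path at B3LYP-D3(BJ)/def2-SVP in the gas phase.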